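Reading `C[BH-:8](C)[N+:6](c1ccccc1)=[CH2:1]>>C[B:8](C)[N:6](c1ccccc1)[CH3:1]`, one bond has to be made, H8-C1, and one has to be broken, B8-H8. The step drawn here, read from left to right, is a hydride shift from boron to carbon in the Lewis adduct of a borane and an imine. The step starts from the Lewis adduct of the borane and the imine, and the B-N bond stays; the saddle point and the path are computed here for that adduct alone, in the gas phase. On the left stands `C[BH-:8](C)[N+:6](c1ccccc1)=[CH2:1]`, a single molecule that carries both formal charges: minus on B8, plus on N6. B8 bears two methyl groups and the hydrogen H8, and its fourth bond goes to N6. N6 bears a phenyl ring, and it is joined to C1 by a double bond. C1 is a methylene end with two hydrogens of its own and no other substituent. On the right stands `C[B:8](C)[N:6](c1ccccc1)[CH3:1]`, a neutral molecule with no formal charge on any atom. H8 is now the third hydrogen on C1, which has become a methyl group on N6. C1-N6 drops to a single bond. B8 has three bonds, to its two methyl groups and to N6, and N6 has three bonds, to C1, to B8 and to the phenyl ring. The energies are electronic, in the gas phase; one set of geometries, optimised at B3LYP-D3(BJ)/def2-SVP, serves both levels; by reaction energy is meant the difference between the reactant and the product, each at its lowest located minimum. From B3LYP-D3(BJ)/def2-SVP to B3LYP-D3(BJ)/def2-TZVP this step's reaction energy goes from -37.1 kcal/mol to -35.9 kcal/mol: the reaction energy shifts by +1.2 kcal/mol. Over 90 counted steps of this class, the shift has its median at +1.3 kcal/mol; +0.9 kcal/mol to +1.6 kcal/mol holds eight of ten; this step is among those counted and lies inside that span. As to a further step of the class, add 1.3 kcal/mol to its reaction energy at B3LYP-D3(BJ)/def2-SVP to estimate the one at B3LYP-D3(BJ)/def2-TZVP, give or take 0.4 kcal/mol, that span's farthest reach from its median; it is the shift's spread that the margin measures: how near either level comes to the true value is another matter. This step by the rule: -37.1 kcal/mol plus 1.3 kcal/mol comes to -35.8 kcal/mol; at B3LYP-D3(BJ)/def2-TZVP the calculation gives -35.9 kcal/mol, a gap of 0.1 kcal/mol, inside the margin.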